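The bonds to be made in `[CH2:7]=[CH2:1].C[CH2:3][CH2:2]N>>[CH3:1][CH3:7].C/[CH:3]=[CH:2]\N` are C1-H2 and C7-H3, and the bonds to be broken are C2-H2 and C3-H3. Steps of two public data sets, computed anew, with the same pattern of forming, breaking and order-changing bonds between the same elements make up its class. Two neutral molecules react. One is ethene, `[CH2:7]=[CH2:1]`, whose carbons C1 and C7 are joined by a double bond; each of them bears two hydrogen atoms and nothing else. The other is propylamine, `C[CH2:3][CH2:2]N`, an unbranched carbon chain with an amino group at one end. C2 is the chain carbon bonded to the amino nitrogen, and it bears H2 and one further hydrogen atom. C3 is the middle carbon of the chain; it bears H3 and one further hydrogen atom, and it is bonded to the terminal methyl group. H3 and H2 therefore stand on neighbouring carbon atoms of the amine, and both are taken up by the two carbon atoms of ethene in the same step: H2 passes from C2 to C1, and H3 passes from C3 to C7. The bond between the amino nitrogen and C2 stays in place, as does the bond between C3 and the methyl group. At the saddle point the reacting atoms form a ring of six atoms, in the sequence C1, H2, C2, C3, H3, C7. C1-C7 drops to a single bond, giving ethane, `CC`. C2-C3 rises to a double bond, giving the enamine `C/[CH:3]=[CH:2]\N`, in which C2 now bears the amino group and one hydrogen atom, C3 bears the methyl group and one hydrogen atom, and the amino and methyl groups are drawn cis across the new double bond. Both barriers are electronic energies in the gas phase, counted from the separated molecules, on geometries from B3LYP-D3(BJ)/def2-SVP. Between B3LYP/def2-SVP and B3LYP-D3(BJ)/def2-SVP this step's barrier moves by -4.8 kcal/mol: from 43.4 kcal/mol to 38.6 kcal/mol. Among the 71 steps of its class computed alike the median move is -5.7 kcal/mol; between -6.9 kcal/mol and -4.7 kcal/mol lie eight of ten: this step lies inside that span. What to allow for on a next step of this class computed alike: 1.2 kcal/mol around the barrier at B3LYP/def2-SVP with the class's median added, as in eight of ten or more of these steps. For this step too the sum came within the allowance: 37.7 kcal/mol, 0.9 kcal/mol from its barrier at B3LYP-D3(BJ)/def2-SVP; taken as it is, the barrier at B3LYP/def2-SVP misses that at B3LYP-D3(BJ)/def2-SVP by 4.8 kcal/mol; this step is itself among the 71 steps counted.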